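Two bonds have to be made in `Fc1ccc([C:9]#[N+:6][O-:2])cc1.c1cncc([CH:1]=[CH2:7])c1>>Fc1ccc([C:9]2=[N:6][O:2][C@@H:1](c3cccnc3)[CH2:7]2)cc1`: C9-C7 and O2-C1. The step drawn here, read from left to right, is a 1,3-dipolar cycloaddition of a nitrile oxide to an alkene. In the drawing, C7-C1 drops to a single bond, C9-N6 drops to a double bond, and N6 and O2 lose their formal charges. C9 carries the fluorophenyl ring, C1 carries the pyridine ring, and C7 is the methylene end of the alkene. The new bonds therefore join the methylene end to the nitrile carbon and the ring-bearing alkene carbon to oxygen.

The saddle point linking the two sides, in which the reacting atoms form a ring of five atoms, was optimised at B3LYP-D3(BJ)/def2-SVP, as were the minima on both sides. Every other level discussed here is a single point on those structures. How high does the saddle point stand above the separated molecules, and what is the energy of the whole step? How far do these numbers differ from level to level while the structures stay fixed?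

Unless something else is named, an energy here is an electronic energy at B3LYP-D3(BJ)/def2-SVP in the gas phase, and a barrier is counted from the separated molecules. The calculation gives a 7.1 kcal/mol barrier in electronic energy above the separated molecules at B3LYP-D3(BJ)/def2-SVP in the gas phase. For the whole step, it finds a reaction energy of -42.1 kcal/mol in electronic energy between the separate, relaxed molecules of the two sides at B3LYP-D3(BJ)/def2-SVP in the gas phase. These two numbers are the reference for the comparisons that follow.

The first comparison keeps the basis set of the optimisation and takes B3LYP/def2-SVP. On the optimised structures, this single point yields a 14.4 kcal/mol barrier in electronic energy above the separated molecules at B3LYP/def2-SVP//B3LYP-D3(BJ)/def2-SVP in the gas phase. The whole step comes to a reaction energy of -35.0 kcal/mol in electronic energy between the separate, relaxed molecules of the two sides at B3LYP/def2-SVP//B3LYP-D3(BJ)/def2-SVP in the gas phase. Set against B3LYP-D3(BJ)/def2-SVP, B3LYP/def2-SVP//B3LYP-D3(BJ)/def2-SVP raises the barrier, counted from the separated molecules, by 7.4 kcal/mol, both in electronic energy in the gas phase.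

What of B3LYP-D3(BJ)/def2-TZVP, which changes the basis set? The saddle point now carries a 9.5 kcal/mol barrier in electronic energy above the separated molecules at B3LYP-D3(BJ)/def2-TZVP//B3LYP-D3(BJ)/def2-SVP in the gas phase. The step as a whole shows a reaction energy of -37.7 kcal/mol in electronic energy between the separate, relaxed molecules of the two sides at B3LYP-D3(BJ)/def2-TZVP//B3LYP-D3(BJ)/def2-SVP in the gas phase. Set against B3LYP-D3(BJ)/def2-SVP, B3LYP-D3(BJ)/def2-TZVP//B3LYP-D3(BJ)/def2-SVP raises the barrier, counted from the separated molecules, by 2.5 kcal/mol, both in electronic energy in the gas phase.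

Next come PBE0-D3(BJ)/def2-SVP and PBE0-D3(BJ)/def2-TZVP, taken in that order. The former assigns a 7.5 kcal/mol barrier in electronic energy above the separated molecules at PBE0-D3(BJ)/def2-SVP//B3LYP-D3(BJ)/def2-SVP in the gas phase, and for the whole step it assigns a reaction energy of -48.9 kcal/mol in electronic energy between the separate, relaxed molecules of the two sides at PBE0-D3(BJ)/def2-SVP//B3LYP-D3(BJ)/def2-SVP in the gas phase. Set against B3LYP-D3(BJ)/def2-SVP, PBE0-D3(BJ)/def2-SVP//B3LYP-D3(BJ)/def2-SVP moves the barrier, counted from the separated molecules, by 0.4 kcal/mol, which counts as about the same, both in electronic energy in the gas phase. The latter assigns a 9.3 kcal/mol barrier in electronic energy above the separated molecules at PBE0-D3(BJ)/def2-TZVP//B3LYP-D3(BJ)/def2-SVP in the gas phase, and for the whole step it assigns a reaction energy of -46.2 kcal/mol in electronic energy between the separate, relaxed molecules of the two sides at PBE0-D3(BJ)/def2-TZVP//B3LYP-D3(BJ)/def2-SVP in the gas phase. Set against B3LYP-D3(BJ)/def2-SVP, PBE0-D3(BJ)/def2-TZVP//B3LYP-D3(BJ)/def2-SVP raises the barrier, counted from the separated molecules, by 2.3 kcal/mol, both in electronic energy in the gas phase.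

The series closes with ωB97X-D/def2-TZVP. Its single point yields a 13.6 kcal/mol barrier in electronic energy above the separated molecules at ωB97X-D/def2-TZVP//B3LYP-D3(BJ)/def2-SVP in the gas phase. The whole step stands at a reaction energy of -44.8 kcal/mol in electronic energy between the separate, relaxed molecules of the two sides at ωB97X-D/def2-TZVP//B3LYP-D3(BJ)/def2-SVP in the gas phase. Set against B3LYP-D3(BJ)/def2-SVP, ωB97X-D/def2-TZVP//B3LYP-D3(BJ)/def2-SVP raises the barrier, counted from the separated molecules, by 6.6 kcal/mol, both in electronic energy in the gas phase.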